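`C/[N:6]=[N+:9](\C)[N-:2]C(=O)C(F)(F)F.CO[C:1]#[CH:5]>>CO[C:1]1=[CH:5][N:2](C(=O)C(F)(F)F)[N:9](C)[N:6]1C`

`COC(=O)[N-:2]/[N+:9](C)=[N:6]/C.CO[C:1]#[CH:5]>>COC(=O)[N:2]1[N:9](C)[N:6](C)[C:1](OC)=[CH:5]1`

One class holds both reactions shown: taken from left to right as drawn, either one is a 1,3-dipolar cycloaddition of an azimine to an alkyne.

The single change between the two structures: the trifluoroacetyl member has a trifluoroacetyl group on N2 where the methoxycarbonyl member has a methoxycarbonyl group. Each group is joined to N2 through its carbonyl carbon; that carbon carries a trifluoromethyl group in the trifluoroacetyl member and a methoxy group in the methoxycarbonyl member.

Left-hand side of either reaction: two separate molecules. One is the azimine, an open chain N6, N9, N2, with a methyl group on N6, another on N9, a formal positive charge on N9 and a formal negative charge on N2. The other is the alkyne, with a methoxy group on C1 and a hydrogen on C5.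

Right-hand side: one molecule, a ring of five atoms, running N2, N9, N6, C1, C5 and back to N2. Two bonds form, N6-C1 and N2-C5. N6-N9 is a double bond on the left and drops to a single bond on the right. C1-C5 is a triple bond on the left and a double bond on the right. Both formal charges are gone on the right.

The changed group stands directly on N2 on both sides, an atom that takes a new bond. On the left N2 is the end of the chain. On the right N2 is a ring atom bonded to C5 and N9, with the group outside the ring.

Either member's reaction energy is a difference between the separate, relaxed molecules of the two sides: right-hand side less left-hand side; only the kind of energy changes; level and medium stay B3LYP-D3(BJ)/def2-SVP and the gas phase; reaction energies are ranked with their signs, the more negative being the lower, and not ranked at 1.0 kcal/mol or less apart; the same structures, optimised at B3LYP-D3(BJ)/def2-SVP, are used for both kinds of energy, and the harmonic frequencies come from that level; in the zero-point-corrected energy each molecule's electronic energy is raised by the zero-point energy of its harmonic vibrations.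

For the reaction energy in electronic energy the calculation returns -72.2 kcal/mol for the trifluoroacetyl member and -73.6 kcal/mol for the methoxycarbonyl member; the two differ by 1.4 kcal/mol, with the methoxycarbonyl member the lower.

The reaction energies in the zero-point-corrected energy are -67.8 kcal/mol (the trifluoroacetyl member) and -69.3 kcal/mol (the methoxycarbonyl member); the two differ by 1.5 kcal/mol, with the methoxycarbonyl member the lower.

The methoxycarbonyl member's reaction energy less the trifluoroacetyl member's equals the energy of an exchange on paper, in which the methoxycarbonyl member's reaction runs forwards and the trifluoroacetyl member's backwards.

The step from electronic energy to the zero-point-corrected energy changes the reaction energy of the trifluoroacetyl member by +4.4 kcal/mol and that of the methoxycarbonyl member by +4.3 kcal/mol; the difference was -1.4 kcal/mol and becomes -1.5 kcal/mol: a change of 0.1 kcal/mol.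

From 390 reactions of this class 590 pairs were formed and counted: 0.2 kcal/mol is the median size of a difference's change, 4.0 kcal/mol that of a reaction energy's shift; in eight pairs out of ten the change is 0.4 kcal/mol or less; of 463 pairs with a lower member in electronic energy, that member is still the lower in the zero-point-corrected energy in 447, the other one in none, and the call is too close in 16; this pair was itself counted for the class.

If a pair is a new one of this class, take the difference in the zero-point-corrected energy to be its value in electronic energy: within 0.4 kcal/mol of that value eight times out of ten; the ranking is kept in 447 of 463 ranked pairs; single reaction energies are shifted at least twice as much, 4.0 kcal/mol against 0.2 kcal/mol in the median; whether the harmonic treatment is right in itself, these counts do not say.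

This pair's own difference changes by 0.1 kcal/mol between the two settings, within the rule's 0.4 kcal/mol; in electronic energy as in the zero-point-corrected energy, the lower reaction energy belongs to the methoxycarbonyl member.

How often such an estimate holds was counted on some computed cases of the class; for further cases it may hold less often.

On the same geometries the more reliable ωB97M-V/def2-TZVP gives electronic reaction energies of -69.9 kcal/mol for the trifluoroacetyl member and -73.1 kcal/mol for the methoxycarbonyl member.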